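`C[C@@:2]1(Cl)[CH:5]=[CH:6][C:1]1=O`

I start with the drawing. The ring has four atoms: C1, C2, C5 and C6. C1 is the carbonyl carbon. C2 is bonded to C1, and it carries a methyl group and a chlorine. C5 and C6 share the ring's double bond, and each carries one hydrogen. I write the step down: `C[C@@:2]1(Cl)[CH:5]=[CH:6][C:1]1=O>>C/[C:2](Cl)=[CH:5]/[CH:6]=[C:1]=O`.

As drawn, from left to right, this step is an electrocyclic ring opening of a cyclobutenone to a vinylketene.

I read the bonds off the two sides. C1-C2 breaks, and the ring opens to a chain. C1-C6 rises to a double bond. C5-C2 rises to a double bond. C6-C5 drops to a single bond.

Now I fix the geometry. The saddle point and the minima on both sides were optimised at B3LYP-D3(BJ)/def2-SVP, and every other level is a single point on those geometries.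

What stays open? How high is this saddle point? How far does that number differ from level to level? What is the reaction energy between the ring and the chain?

Unless something else is named, barriers are counted from the reactant at its lowest located minimum and given in electronic energy, in the gas phase, at B3LYP-D3(BJ)/def2-SVP.

I take the shifts before the barriers. I start with the levels that share a name with the geometry's own.

Set against B3LYP-D3(BJ)/def2-SVP, B3LYP/6-31G(d)//B3LYP-D3(BJ)/def2-SVP moves the barrier, counted from the reactant at its lowest located minimum, by 0.6 kcal/mol: the two values count as about the same; both barriers are in electronic energy in the gas phase.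

What does the dispersion term do at this saddle point?

At B3LYP-D3(BJ)/def2-SVP, in electronic energy, the D3(BJ) dispersion term moves the barrier, counted from the reactant at its lowest located minimum, by 0.2 kcal/mol: the two values count as about the same.

I move to the next name on my list.

Set against B3LYP-D3(BJ)/def2-SVP, M06-2X/6-311+G(d,p)//B3LYP-D3(BJ)/def2-SVP raises the barrier, counted from the reactant at its lowest located minimum, by 3.2 kcal/mol; both barriers are in electronic energy in the gas phase.

With the last name I go one basis set at a time.

Set against B3LYP-D3(BJ)/def2-SVP, ωB97X-D/def2-SVP//B3LYP-D3(BJ)/def2-SVP raises the barrier, counted from the reactant at its lowest located minimum, by 5.2 kcal/mol; both barriers are in electronic energy in the gas phase.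

And the second basis set?

Set against B3LYP-D3(BJ)/def2-SVP, ωB97X-D/def2-TZVP//B3LYP-D3(BJ)/def2-SVP raises the barrier, counted from the reactant at its lowest located minimum, by 3.7 kcal/mol; both barriers are in electronic energy in the gas phase.

Now I want the barriers themselves, with the geometry's own level at the head and the same order behind it.

The barrier in electronic energy above the reactant at its lowest located minimum in the gas phase, always with the saddle point and the minima on both sides as optimised at B3LYP-D3(BJ)/def2-SVP, comes to 32.1 kcal/mol at B3LYP-D3(BJ)/def2-SVP, 32.7 kcal/mol at B3LYP/6-31G(d), 32.3 kcal/mol at B3LYP/def2-SVP, 35.3 kcal/mol at M06-2X/6-311+G(d,p), 37.3 kcal/mol at ωB97X-D/def2-SVP and 35.8 kcal/mol at ωB97X-D/def2-TZVP.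

One question remains: the two ends of the step, the chain set against the ring. I keep the same order of levels. I write down a reaction energy of -8.9 kcal/mol in electronic energy between the reactant and the product, each at its lowest located minimum at B3LYP-D3(BJ)/def2-SVP in the gas phase. The next entry on my list is a reaction energy of -6.2 kcal/mol in electronic energy between the reactant and the product, each at its lowest located minimum at B3LYP/6-31G(d)//B3LYP-D3(BJ)/def2-SVP in the gas phase. Beside it I put a reaction energy of -9.1 kcal/mol in electronic energy between the reactant and the product, each at its lowest located minimum at B3LYP/def2-SVP//B3LYP-D3(BJ)/def2-SVP in the gas phase. Then comes a reaction energy of -5.7 kcal/mol in electronic energy between the reactant and the product, each at its lowest located minimum at M06-2X/6-311+G(d,p)//B3LYP-D3(BJ)/def2-SVP in the gas phase. I add a reaction energy of -4.2 kcal/mol in electronic energy between the reactant and the product, each at its lowest located minimum at ωB97X-D/def2-SVP//B3LYP-D3(BJ)/def2-SVP in the gas phase. My list ends with a reaction energy of -5.2 kcal/mol in electronic energy between the reactant and the product, each at its lowest located minimum at ωB97X-D/def2-TZVP//B3LYP-D3(BJ)/def2-SVP in the gas phase.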